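Take the drawing and look at which groups sit on the reacting atoms: `C[S@:8](=[O:1])[CH2:4][CH2:5]c1ccncc1>>C[S:8][OH:1].c1cc([CH:5]=[CH2:4])ccn1`. As drawn, from left to right, this step is a sulfoxide syn elimination. What do you see on the sulfur? S8 carries a methyl group, the oxygen O1 and the methylene carbon C4, and it is drawn with a defined configuration. C4 is joined to C5, and C5 bears a pyridine ring through the ring carbon para to the nitrogen. One of the two hydrogens on C5 is named H5. The reactant is a sulfoxide with a two-carbon chain between the sulfur and the ring. Which bonds change? H5 passes from C5 to O1: the H5-C5 bond breaks and the H5-O1 bond forms. The C4-S8 bond breaks in the same step, the S8-O1 bond drops to a single bond, and the C5-C4 bond rises to a double bond. What do you end with? Two molecules. One is a sulfenic acid, with the methyl group and O1 on S8 and the former H5 on O1. The other is a pyridine ring carrying a vinyl group, with C5 on the ring and C4 as the methylene end. No structure was relaxed in a solvent model: each such model acts on the gas-phase geometries as they are; all barriers rest on electronic energies from B3LYP-D3(BJ)/def2-SVP; as its zero a barrier has the reactant at its lowest located minimum. The barrier of this step is 22.6 kcal/mol in the gas phase, 23.4 kcal/mol in a conductor-like polarizable continuum model of toluene: a change of +0.8 kcal/mol. Among the steps counted for the class, 106 in all, the median of the shifts is +1.1 kcal/mol, and +0.4 kcal/mol to +1.6 kcal/mol is the span of eight in ten; this step belongs to those counted and lies within that span. Should a further step of the class come up, to get the barrier in the conductor-like model of toluene, add 1.1 kcal/mol to the one in the gas phase; the margin that goes with the estimate is 0.7 kcal/mol, the farthest that the span runs from its median; the margin tells how well the one medium's barrier can stand in for the other's, nothing on the continuum model's accuracy; with 0.7 kcal/mol of margin on 1.1 kcal/mol, eight cases of ten share the sign of the shift, while its size runs from +0.4 kcal/mol to +1.6 kcal/mol. Worked through for this step, 22.6 kcal/mol plus 1.1 kcal/mol equals 23.7 kcal/mol, while the conductor-like model of toluene gives 23.4 kcal/mol, and that leaves 0.3 kcal/mol, inside the margin; had nothing been added, 0.8 kcal/mol would lie between the two. With the geometries unchanged, a better level, ωB97M-V/def2-TZVP, gives this step a gas-phase barrier of 33.1 kcal/mol.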